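`C[C@@H:4]1[CH:8]=[C:2](F)[CH2:1][S:7]1(=O)=O>>C/[CH:4]=[CH:8]/[C:2](F)=[CH2:1].O=[S:7]=O`

`C[C@@H:4]1[CH:8]=[C:2](C(F)(F)F)[CH2:1][S:7]1(=O)=O>>C/[CH:4]=[CH:8]/[C:2](C(F)(F)F)=[CH2:1].O=[S:7]=O`

Each of the two reactions drawn here, read from left to right, is a cheletropic loss of sulfur dioxide from a 3-sulfolene to a diene. The single change between the two structures lies on C2: the fluoro member carries a fluorine atom there, and the trifluoromethyl member carries a trifluoromethyl group, bonded to C2 through its carbon. Each reactant is a five-membered cyclic sulfone with one double bond in the ring. S7 holds two oxygen atoms and is bonded to the methylene carbon C1 and to C4, which bears a methyl group and one hydrogen. The ring double bond is C8-C2, and C2 is joined to C1. In both members C4-S7 and C1-S7 break, and S7 ends up with its two oxygen atoms in sulfur dioxide. C4-C8 rises to a double bond, C2-C1 rises to a double bond, and C8-C2 drops to a single bond. The changed group therefore stands on neither end of a breaking bond: its carbon C2 is the direct neighbour of C1, an end of C1-S7. The second product is an open-chain diene with a terminal methylene at C1, the varied group on C2, and a methyl group on C4, with the C4-C8 double bond drawn trans.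

No lower barrier is named where the two lie within 1.0 kcal/mol; a barrier means, for both members, the height above the reactant at its lowest located minimum; every barrier below is computed at B3LYP-D3(BJ)/def2-SVP in the gas phase; both kinds of energy are asked on one set of geometries, optimised at B3LYP-D3(BJ)/def2-SVP, with the harmonic frequencies from there; a zero-point-corrected energy holds the electronic energy and the zero-point energy of the harmonic vibrations. The fluoro member comes to a barrier of 18.2 kcal/mol in electronic energy, the trifluoromethyl member to one of 20.1 kcal/mol: the two lie 1.9 kcal/mol apart, and the fluoro member has the lower barrier. In the zero-point-corrected energy, the fluoro member has a barrier of 15.9 kcal/mol and the trifluoromethyl member one of 17.8 kcal/mol; the fluoro member's is the lower by 1.9 kcal/mol. The barriers move by -2.3 kcal/mol for the fluoro member and by -2.3 kcal/mol for the trifluoromethyl member between electronic energy and the zero-point-corrected energy; the gap, the trifluoromethyl member's barrier less the fluoro member's, stays at +1.9 kcal/mol: no move, to the tenth. For the 397 pairs counted in this class, which 293 reactions make up, 1.9 kcal/mol is the median size of a barrier's move and 0.2 kcal/mol that of a gap's; eight of ten gaps move by 0.3 kcal/mol or less; the order that is called in electronic energy, in 225 pairs, stands in the zero-point-corrected energy in 211, is turned round in none and is too close to call in 14; this pair is one of those counted. Where a further pair of the class comes in, the estimate of the gap in the zero-point-corrected energy is the gap in electronic energy, to within 0.3 kcal/mol in eight cases of ten; the barriers themselves move at least twice as far: 1.9 kcal/mol in the median against 0.2 kcal/mol; how true the harmonic treatment is lies outside these numbers. Here the gap moves by 0.0 kcal/mol and so lies within the 0.3 kcal/mol that eight of ten keep; the pair's order holds: the fluoro member has the lower barrier in electronic energy and in the zero-point-corrected energy.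

How often such an estimate holds was counted on some computed cases of the class; for further cases it may hold less often.

Outside that comparison, on the same geometries, the more reliable ωB97M-V/def2-TZVP gives electronic barriers of 31.2 kcal/mol for the fluoro member and 33.3 kcal/mol for the trifluoromethyl member.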